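The bonds to be made and changed are all labelled in `CC(=O)[N-:9][N+:3](C)=[CH2:5].CC(=O)N[CH:6]=[CH2:4]>>CC(=O)N[C@H:6]1[CH2:5][N:3](C)[N:9](C(C)=O)[CH2:4]1`. C5-C6 and N9-C4 are the two new bonds. C5-N3 drops to a single bond, C6-C4 drops to a single bond, and nothing on the drawing breaks outright. On the left, N3 carries the plus charge, a methyl group and the methylene carbon C5, while N9 carries the minus charge and an acetyl group. In the other molecule, C4 is the bare methylene end of the double bond and C6 bears the acetylamino group. N3 and N9 stay joined, C5 ends up on C6, and N9 ends up on C4, so the product holds a ring of five atoms: C6, C5, N3, N9 and C4.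

The step drawn here, read from left to right, is a 1,3-dipolar cycloaddition of an azomethine imine to an alkene.

Anyone planning to make this ring asks two plain things. How much does it cost to reach the saddle point, and what does the whole step give back? A third question comes with reading computed work: how far do those two numbers differ from one level to the next? The saddle point at issue is the exo one, and it was optimised, like the minima on both sides, at B3LYP-D3(BJ)/def2-SVP. Every other level here is a single point on those geometries, so the atoms stay where they are.

Barriers are counted from the separated molecules; unless something else is named they are given in electronic energy, in the gas phase, at B3LYP-D3(BJ)/def2-SVP. The starting figure is a barrier in electronic energy above the separated molecules at B3LYP-D3(BJ)/def2-SVP in the gas phase that comes to 8.6 kcal/mol. For the whole step, the calculation has a -42.9 kcal/mol reaction energy in electronic energy between the separate, relaxed molecules of the two sides at B3LYP-D3(BJ)/def2-SVP in the gas phase.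

Next in line, the same geometries give a barrier in electronic energy above the separated molecules at ωB97X-D/6-311+G(d,p)//B3LYP-D3(BJ)/def2-SVP in the gas phase that comes to 13.0 kcal/mol. The figure for the whole step is a -46.9 kcal/mol reaction energy in electronic energy between the separate, relaxed molecules of the two sides at ωB97X-D/6-311+G(d,p)//B3LYP-D3(BJ)/def2-SVP in the gas phase. Set beside the starting figure, in electronic energy in the gas phase, the change from B3LYP-D3(BJ)/def2-SVP to ωB97X-D/6-311+G(d,p)//B3LYP-D3(BJ)/def2-SVP raises the barrier, counted from the separated molecules, by 4.3 kcal/mol.

Now the basis set is swapped, on the same geometries. The calculation now arrives at a barrier in electronic energy above the separated molecules at ωB97X-D/def2-TZVP//B3LYP-D3(BJ)/def2-SVP in the gas phase that comes to 14.7 kcal/mol. The whole step comes out as a -44.8 kcal/mol reaction energy in electronic energy between the separate, relaxed molecules of the two sides at ωB97X-D/def2-TZVP//B3LYP-D3(BJ)/def2-SVP in the gas phase. In electronic energy in the gas phase, the change from B3LYP-D3(BJ)/def2-SVP to ωB97X-D/def2-TZVP//B3LYP-D3(BJ)/def2-SVP raises the barrier, counted from the separated molecules, by 6.1 kcal/mol.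

One more set of numbers stands on the same geometries. This last pass reaches a barrier in electronic energy above the separated molecules at ωB97M-V/def2-TZVP//B3LYP-D3(BJ)/def2-SVP in the gas phase that comes to 13.7 kcal/mol. For the whole step it yields a -46.0 kcal/mol reaction energy in electronic energy between the separate, relaxed molecules of the two sides at ωB97M-V/def2-TZVP//B3LYP-D3(BJ)/def2-SVP in the gas phase. In electronic energy in the gas phase, the change from B3LYP-D3(BJ)/def2-SVP to ωB97M-V/def2-TZVP//B3LYP-D3(BJ)/def2-SVP raises the barrier, counted from the separated molecules, by 5.1 kcal/mol.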